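`COC(=O)[N-:3]/[N+:2](C)=[N:1]/C.O=[N+]([O-])[CH:5]=[CH2:6]>>COC(=O)[N:3]1[N:2](C)[N:1](C)[CH2:6][C@@H:5]1[N+](=O)[O-]`

`C/[N:1]=[N+:2](\C)[N-:3]C.O=[N+]([O-])[CH:5]=[CH2:6]>>C[N:1]1[N:2](C)[N:3](C)[C@@H:5]([N+](=O)[O-])[CH2:6]1`

Taken from left to right as drawn, each of the two reactions is a 1,3-dipolar cycloaddition of an azimine to an alkene.

The single change between the two structures lies on N3: the methoxycarbonyl member carries a methoxycarbonyl group there, the methyl member a methyl group. On the left-hand side of each reaction stand two molecules. One is the azimine, an open chain of N1, N2 and N3 with a double bond between N1 and N2, a formal positive charge on N2 and a formal negative charge on N3. The other is the alkene, with its nitro group on C5 and a methylene end at C6. On the right-hand side stands one molecule, a five-membered ring of N1, N2, N3, C5 and C6, with no formal charge on N2 or N3. In both members, the new bonds are N1-C6 and N3-C5. N1-N2 drops to a single bond, and C5-C6 drops to a single bond. No link between two atoms is lost. On the left-hand side, the changed group sits directly on N3, an atom of the new bond N3-C5. On the right-hand side, it sits on that same atom, now a ring member bonded to C5 and N2.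

Structures are not part of the comparison: reactants and products are those of B3LYP-D3(BJ)/def2-SVP, and so are the harmonic frequencies; both reaction energies are defined alike: the difference between the separate, relaxed molecules of the two sides, with the left-hand side subtracted; reaction energies are ranked with their signs, the more negative being the lower, and not ranked at 1.0 kcal/mol or less apart; the level B3LYP-D3(BJ)/def2-SVP and the gas phase are common to the four reaction energies; the zero-point-corrected energy of a molecule is its electronic energy together with what its harmonic vibrations hold at absolute zero.

The methoxycarbonyl member has a reaction energy of -49.8 kcal/mol in electronic energy, the methyl member one of -36.9 kcal/mol: the methoxycarbonyl member is lower in reaction energy by 12.9 kcal/mol.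

In the zero-point-corrected energy the methoxycarbonyl member shows a reaction energy of -45.3 kcal/mol, the methyl member one of -32.6 kcal/mol; the two differ by 12.7 kcal/mol, with the methoxycarbonyl member the lower.

The difference, the methyl member's reaction energy less the methoxycarbonyl member's, is what a formal exchange would cost or give: the methyl member's reaction forwards together with the methoxycarbonyl member's backwards.

From electronic energy to the zero-point-corrected energy, +4.5 kcal/mol is the shift of the methoxycarbonyl member's reaction energy and +4.3 kcal/mol that of the methyl member's; the difference between the two changes by 0.2 kcal/mol, from +12.9 kcal/mol to +12.7 kcal/mol.

For 300 counted pairs from 222 reactions of the class, a reaction energy shifts by 4.7 kcal/mol in the median, a difference by 0.2 kcal/mol (sizes only); eight in ten differences change by 0.4 kcal/mol at most; ranking is possible in electronic energy for 235 pairs: in the zero-point-corrected energy the ranking comes out the same in 228, opposite in none, too close to call in 7; this pair is one of the pairs counted for the class.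

If a pair is a new one of this class, the difference in the zero-point-corrected energy can be put equal to the one in electronic energy, a rule that is off by 0.4 kcal/mol or less eight times out of ten; in 228 of the 235 ranked pairs the lower member stays the same; single reaction energies are shifted at least twice as much, 4.7 kcal/mol against 0.2 kcal/mol in the median; the 0.4 kcal/mol reflects how the differences scatter, not how accurate the harmonic treatment is.

This pair: a change of 0.2 kcal/mol in the difference, within the 0.4 kcal/mol that covers eight pairs in ten; the ranking is the same both times: the methoxycarbonyl member lies lower in electronic energy and in the zero-point-corrected energy.

How often such an estimate holds was counted on some computed cases of the class; for further cases it may hold less often.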